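`CC(C)[C@:8](C)([CH3:2])[Se@@:7](C)=[O:5]`

Five bonds have to change here, H2-O5, H2-C2, C8-Se7, C2-C8 and Se7-O5, and you can find each of them in the reaction as drawn: `CC(C)[C@:8](C)([CH3:2])[Se@@:7](C)=[O:5]>>CC(C)[C:8](C)=[CH2:2].C[Se:7][OH:5]`. On the left stands one molecule, the selenoxide `CC(C)C(C)(C)[Se@@](C)=O`; on the right stand two, the alkene `C=C(C)C(C)C` and the selenium compound `C[Se]O`. The step drawn here, read from left to right, is a selenoxide syn elimination.

Let us walk through the left side atom by atom. What sits on selenium? Se7 has three neighbours in the reactant: a methyl group, O5 through a double bond, and C8. What sits on C8? It has four neighbours: Se7, C2, a second methyl group and an isopropyl group. C2 is itself a methyl carbon, and H2 is one of its three hydrogens. You will also see that the drawing gives a defined configuration at Se7; the mark at C8 comes only from the labels, since C8 carries two methyl groups.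

Now follow H2. Which atom receives it? O5 does. The H2-O5 bond forms and the H2-C2 bond breaks, with H2 passing from carbon to oxygen. And what happens at C8? The C8-Se7 bond breaks, and the C2-C8 bond rises to a double bond. Meanwhile the Se7-O5 bond drops to a single bond. Count them up and you have one bond that forms, two that break and two that change their order, all in the same step.

Where does each group end up? C2 becomes the methylene end of the alkene and keeps its two remaining hydrogens. C8 is the other alkene carbon, and it still carries its methyl group and its isopropyl group. The bonds inside those two groups stand on neither side of the account of changes. The drawn alkene has no defined configuration at C8. Se7 leaves with its methyl group and with O5, and it now has two neighbours, each joined by a single bond. O5 carries the former H2 in that product.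

One more thing to notice on the drawing: the unlabelled methyl group on C8 and the isopropyl carbon attached to C8 hold hydrogens as well. The step as drawn takes H2 from C2.

How far a bond has come means the share that it has made of its change in Wiberg bond order between the path's two ends; energies are electronic, at B3LYP-D3(BJ)/def2-SVP, in the gas phase, counted from the minimum at the reactant end of the path. The step has a barrier of 16.4 kcal/mol and a reaction energy of -6.4 kcal/mol. The saddle point in numbers: H2-O5 1.33 Å (bond order 0.37), H2-C2 1.29 Å (bond order 0.53) and C8-Se7 2.60 Å (bond order 0.38). There the three forming and breaking bonds have come 46% of their way on the mean; in its class, 35 steps computed alike, the median is 46% and eight of ten lie between 44% and 48%: this step lies inside that span. Up to a reaction energy of -6.7 kcal/mol, their median, these steps make up the more downhill half, with saddle points at a median of 46%; the other half at 47%: within a point of each other: in this class the two halves do not part; this step is of the less downhill half. Taken class by class, 116 classes computed alike: the classes' saddle points lie at a median of 27% in the third with the most downhill median reaction energies (-107.7 kcal/mol to -31.9 kcal/mol), 40% in the middle third, 51% in the third at the uphill end (-6.0 kcal/mol to +37.8 kcal/mol); this step's class, at -6.7 kcal/mol, belongs to the middle third; for related steps textbooks know this direction, the more downhill the earlier the saddle point, as the Hammond postulate. A next step of this step's class has 2 points to allow for around the class's median: eight of ten or more of its steps keep within that. With the geometries unchanged, a better level, ωB97M-V/def2-TZVP, gives this step a barrier of 24.4 kcal/mol.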